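Look at the groups on the reacting atoms in `CC(C)(C)/[CH:8]=[CH:7]/[CH:9]=[CH2:3].FC[CH:4]=[O:1]>>CC(C)(C)[C@@H:8]1[CH:7]=[CH:9][CH2:3][O:1][C@@H:4]1CF`. A tert-butyl group sits on C8, one end of the diene, and the other end, C3, is a bare methylene. On the other molecule a fluoromethyl group sits on C4, the carbon of the carbon-oxygen double bond, and O1 is its oxygen, with nothing else attached. C8-C4 forms and C3-O1 forms, closing a six-membered ring that holds O1. In the drawn product C7-C9 rises to a double bond, while C8-C7, C9-C3 and C4-O1 each drop to a single bond. The step drawn here, read from left to right, is a hetero-Diels-Alder reaction of a diene with a heterodienophile.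

The saddle point and the minima on both sides were optimised at B3LYP-D3(BJ)/def2-SVP, and every other level here is a single point on those geometries. The saddle point is endo, with the reacting atoms in a ring of six atoms. How high is the barrier at each level for this one saddle point? And how far does each number sit from the one at the level of the optimisation?

Energies are given in electronic energy at B3LYP-D3(BJ)/def2-SVP in the gas phase and a barrier is counted from the separated molecules, unless something else is named. The starting figure for the notes is a 17.4 kcal/mol barrier in electronic energy above the separated molecules at B3LYP-D3(BJ)/def2-SVP in the gas phase. The first single point gives a 27.3 kcal/mol barrier in electronic energy above the separated molecules at B3LYP/def2-SVP//B3LYP-D3(BJ)/def2-SVP in the gas phase. Next in the series stands a 23.7 kcal/mol barrier in electronic energy above the separated molecules at B3LYP-D3(BJ)/def2-TZVP//B3LYP-D3(BJ)/def2-SVP in the gas phase. The calculation then has a 21.2 kcal/mol barrier in electronic energy above the separated molecules at ωB97X-D/def2-SVP//B3LYP-D3(BJ)/def2-SVP in the gas phase. After that comes a 26.8 kcal/mol barrier in electronic energy above the separated molecules at ωB97X-D/def2-TZVP//B3LYP-D3(BJ)/def2-SVP in the gas phase. The series closes with a 24.9 kcal/mol barrier in electronic energy above the separated molecules at ωB97M-V/def2-TZVP//B3LYP-D3(BJ)/def2-SVP in the gas phase.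

Now the two ends of the path, the ring product against the diene and its partner, in the same order of levels. The opening entry is a -24.1 kcal/mol reaction energy in electronic energy between the separate, relaxed molecules of the two sides at B3LYP-D3(BJ)/def2-SVP in the gas phase. The first single point has a -14.4 kcal/mol reaction energy in electronic energy between the separate, relaxed molecules of the two sides at B3LYP/def2-SVP//B3LYP-D3(BJ)/def2-SVP in the gas phase. Then comes a -14.4 kcal/mol reaction energy in electronic energy between the separate, relaxed molecules of the two sides at B3LYP-D3(BJ)/def2-TZVP//B3LYP-D3(BJ)/def2-SVP in the gas phase. The entry after it is a -29.6 kcal/mol reaction energy in electronic energy between the separate, relaxed molecules of the two sides at ωB97X-D/def2-SVP//B3LYP-D3(BJ)/def2-SVP in the gas phase. Next I note a -20.9 kcal/mol reaction energy in electronic energy between the separate, relaxed molecules of the two sides at ωB97X-D/def2-TZVP//B3LYP-D3(BJ)/def2-SVP in the gas phase. The series closes with a -22.9 kcal/mol reaction energy in electronic energy between the separate, relaxed molecules of the two sides at ωB97M-V/def2-TZVP//B3LYP-D3(BJ)/def2-SVP in the gas phase.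

Back to the saddle point for the shifts, again in the same order, and the dispersion term comes up at the start. At B3LYP-D3(BJ)/def2-SVP, in electronic energy, the D3(BJ) dispersion term lowers the barrier, counted from the separated molecules, by 9.9 kcal/mol. For the next entry in the series, set against B3LYP-D3(BJ)/def2-SVP, B3LYP-D3(BJ)/def2-TZVP//B3LYP-D3(BJ)/def2-SVP raises the barrier, counted from the separated molecules, by 6.3 kcal/mol; both barriers are in electronic energy in the gas phase. Moving along the list, set against B3LYP-D3(BJ)/def2-SVP, ωB97X-D/def2-SVP//B3LYP-D3(BJ)/def2-SVP raises the barrier, counted from the separated molecules, by 3.8 kcal/mol; both barriers are in electronic energy in the gas phase. For the entry after that, set against B3LYP-D3(BJ)/def2-SVP, ωB97X-D/def2-TZVP//B3LYP-D3(BJ)/def2-SVP raises the barrier, counted from the separated molecules, by 9.4 kcal/mol; both barriers are in electronic energy in the gas phase. And for the closing entry, set against B3LYP-D3(BJ)/def2-SVP, ωB97M-V/def2-TZVP//B3LYP-D3(BJ)/def2-SVP raises the barrier, counted from the separated molecules, by 7.5 kcal/mol; both barriers are in electronic energy in the gas phase.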